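`CC(=O)[N-:4]/[N+:2](C)=[N:9]/C.CO/[CH:1]=[CH:7]/C>>CO[C@@H:1]1[N:9](C)[N:2](C)[N:4](C(C)=O)[C@H:7]1C`

`C/[N:9]=[N+:2](\C)[N-:4]C(=O)C(F)(F)F.CO/[CH:1]=[CH:7]/C>>CO[C@@H:1]1[N:9](C)[N:2](C)[N:4](C(=O)C(F)(F)F)[C@H:7]1C`

Taken from left to right as drawn, each of the two reactions is a 1,3-dipolar cycloaddition of an azimine to an alkene.

Both reactions use the same alkene and the same chain of three nitrogens. On the left-hand side of each stand two molecules. The alkene has a methoxy group on C1 and a methyl group on C7. The azimine runs N9, N2, N4, with a methyl group on N9 and another on N2, a positive charge on N2 and a negative charge on N4. On the right-hand side of each stands one molecule: a five-membered ring of C1, N9, N2, N4 and C7, with no formal charges. Two bonds form in both reactions, N9-C1 and N4-C7. The double bonds C1-C7 and N9-N2 of the left-hand side are gone: each drops to a single bond.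

The one group that changes sits on N4. The acetyl member has an acetyl group there, and the trifluoroacetyl member has a trifluoroacetyl group. The acetyl group ends in a methyl group, the trifluoroacetyl group in a trifluoromethyl group. On both sides of each reaction, the carbonyl carbon of that group is bonded directly to N4, one end of the new bond N4-C7. The three fluorines of the trifluoroacetyl member stand further off, three bonds from N4.

For both members the reaction energy is taken between the separate, relaxed molecules of the two sides, right-hand side less left-hand side; the level B3LYP-D3(BJ)/def2-SVP and electronic energy are common to the four reaction energies; two reaction energies within 1.0 kcal/mol of each other are too close to call; otherwise the more negative one is named as the lower; structures are not part of the comparison: reactants and products are the gas-phase ones in both media. Taken in the gas phase, the reaction energy is -44.8 kcal/mol in the acetyl member's case and -45.6 kcal/mol in the trifluoroacetyl member's, 0.8 kcal/mol from each other: no lower member is named. In a conductor-like polarizable continuum model of acetonitrile, -41.2 kcal/mol is computed as the reaction energy of the acetyl member, -37.9 kcal/mol as that of the trifluoroacetyl member; the two differ by 3.3 kcal/mol, with the acetyl member the lower. Run the trifluoroacetyl member's reaction forwards and the acetyl member's backwards, on paper: the energy of that exchange is the trifluoroacetyl member's reaction energy less the acetyl member's. Putting the conductor-like model of acetonitrile in place of the gas phase shifts the acetyl member's reaction energy by +3.6 kcal/mol and the trifluoroacetyl member's by +7.7 kcal/mol: the difference goes from -0.8 kcal/mol to +3.3 kcal/mol, a change of 4.1 kcal/mol. From 214 reactions of this class 289 pairs were formed and counted: one reaction energy shifts by 6.1 kcal/mol and a pair's difference by 1.0 kcal/mol (median sizes); in eight pairs out of ten the difference changes by 1.7 kcal/mol at most; 224 pairs can be ranked in the gas phase, and in the conductor-like model of acetonitrile the ranking is unchanged in 193, reversed in 1 and lost, as too close, in 30; the pairs counted for the class include this pair. In the case of one more pair from this class, take the difference in the conductor-like model of acetonitrile to be its value in the gas phase: within 1.7 kcal/mol of that value eight times out of ten; of the 224 ranked pairs the ranking survives in 193; single reaction energies are shifted at least twice as much, 6.1 kcal/mol against 1.0 kcal/mol in the median; agreement between the two settings is counted; the accuracy of the continuum model is a separate matter. In this pair the difference changes by 4.1 kcal/mol, outside the rule's 1.7 kcal/mol; no ranking can be given in the gas phase; in the conductor-like model of acetonitrile the acetyl member is the lower.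

How often such an estimate holds was counted on some computed cases of the class; for further cases it may hold less often.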